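Look first at what sits on the reacting atoms. In `Br[c:8]1o[cH:1][cH:5][cH:3]1` the ring carbon C8 carries a bromine and is joined to the ring oxygen, and C1 on the other side of that oxygen carries only hydrogen. In `CC(=O)/[CH:6]=[CH:2]/Cl` C2 carries a chlorine and C6 is joined to the acetyl group. Which bonds must change? C8-C2 forms and C1-C6 forms, while C3-C5 rises to a double bond. C8-C3, C5-C1 and C2-C6 each drop to a single bond. The product is `CC(=O)[C@H:6]1[C@H:1]2O[C@:8](Br)([CH:3]=[CH:5]2)[C@@H:2]1Cl`, and the reacting atoms form a ring of six atoms at the exo saddle point, where the acetyl carbonyl group is s-cis to the reacting C2-C6 double bond.

How high would you put the climb from the drawings alone? The forecaster reasoned that the acetyl group helps the alkene, and it reasoned that the two halogens work against the reaction. It expected the furan to be a poorer donor with bromine on it, and it expected the halogen-bearing end to be the harder one to close. For the reaction energy the forecaster argued that the furan gives up its ring stabilisation, so it expected the release of energy to be limited.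

Now the convention: barriers are counted from the separated molecules; unless something else is named they are given in electronic energy, in the gas phase, at ωB97M-V/def2-TZVP//B3LYP-D3(BJ)/def2-SVP. For this saddle point the calculation finds a 19.7 kcal/mol barrier in electronic energy above the separated molecules at ωB97M-V/def2-TZVP//B3LYP-D3(BJ)/def2-SVP in the gas phase. On the barrier, the blind forecast of 23.0 kcal/mol for the barrier in electronic energy above the separated molecules at ωB97M-V/def2-TZVP//B3LYP-D3(BJ)/def2-SVP in the gas phase came out 3.3 kcal/mol too high. The blind forecast of -11.0 kcal/mol for the reaction energy in electronic energy between the separate, relaxed molecules of the two sides at ωB97M-V/def2-TZVP//B3LYP-D3(BJ)/def2-SVP in the gas phase came out 4.9 kcal/mol too high.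

What happens as you change the kind of energy? With the vibrational ground level included, going from electronic energy to electronic energy with zero-point energy at B3LYP-D3(BJ)/def2-SVP in the gas phase moves the barrier, counted from the separated molecules, by 0.9 kcal/mol, which counts as about the same. The enthalpy of activation is the gap in heat content between saddle point and starting point, thermal energy included. You then have a 20.1 kcal/mol barrier in enthalpy above the separated molecules at ωB97M-V/def2-TZVP//B3LYP-D3(BJ)/def2-SVP in the gas phase. The next kind gives a 34.2 kcal/mol barrier in free energy (harmonic, 1 atm) above the separated molecules at ωB97M-V/def2-TZVP//B3LYP-D3(BJ)/def2-SVP in the gas phase. Treating the low modes differently, you get a 34.9 kcal/mol barrier in free energy (low modes after Grimme, 1 atm) above the separated molecules at ωB97M-V/def2-TZVP//B3LYP-D3(BJ)/def2-SVP in the gas phase. Changing the standard state leaves a 33.0 kcal/mol barrier in free energy (low modes after Grimme, 1 M) above the separated molecules at ωB97M-V/def2-TZVP//B3LYP-D3(BJ)/def2-SVP in the gas phase.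

And from where do you count? Take the other zero and the same saddle point shows a 24.6 kcal/mol barrier in electronic energy above the complex of the two partners at ωB97M-V/def2-TZVP//B3LYP-D3(BJ)/def2-SVP in the gas phase.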